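Start at the reactant end, where nothing has changed yet. There are two partners. One is the azide ion, `[N-:1]=[N+:8]=[N-:7]`, a chain of three nitrogens with a formal negative charge on each end atom, N1 and N7, and a formal positive charge on the middle atom N8. The other is the propargylic bromide `C#C[CH2:5][Br:4]`. Its methylene carbon C5 sits between a terminal alkyne and the bromine Br4. The products are the organic azide `C#C[CH2:5][N:1]=[N+:8]=[N-:7]` and free bromide, `[Br-]`.

Reading the two sides against each other gives the bookkeeping. N1-C5 forms, and C5-Br4 breaks. The alkyne is drawn the same on both sides and takes no part as drawn. The negative charge that began on N1 ends up on Br4. That makes this a substitution at a carbon carrying two hydrogens, and it leaves a handful of practical questions. Is there any stop along the way, or does the exchange go through in a single pass? Where on the path is the top of the hill? How do the two bonds at C5 stand there? And how high is the hill?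

Two conventions are needed for what comes next. On the bond measures, bond orders are Wiberg bond orders in the IAO basis. On the energies, energies are given in electronic energy at B3LYP-D3(BJ)/ma-def2-SVP (with p functions on hydrogen) in a conductor-like polarizable continuum model of acetonitrile, unless something else is named, and a barrier is counted from the complex of the two partners; the geometries were optimised in that medium too.

On the question of a stop along the way, the path runs in one stage.

Now walk along it and keep an eye on C5, with the nitrogen on one side and the bromine on the other. On the way up, at 26% of the stretch of the path in which the bonds change the electronic energy at B3LYP-D3(BJ)/ma-def2-SVP (with p functions on hydrogen) in a conductor-like polarizable continuum model of acetonitrile is 6.5 kcal/mol above the complex of the two partners, with N1-C5 at 2.56 Å (bond order 0.11), C5-Br4 at 2.36 Å (0.62). Both contacts to C5 can be read from that point, the incoming one and the outgoing one.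

The next thing to locate is the summit itself. According to the calculation, the transition state comes at 42% of the stretch of the path in which the bonds change. As for its character, judged by how far the bond changes have come, the transition state is early.

Just past the summit is a good place to look at C5 again and see what each of its two partners holds there. On that side, at 49% of the stretch of the path in which the bonds change the electronic energy at B3LYP-D3(BJ)/ma-def2-SVP (with p functions on hydrogen) in a conductor-like polarizable continuum model of acetonitrile is 7.6 kcal/mol above the complex of the two partners, with N1-C5 at 2.28 Å (bond order 0.27), C5-Br4 at 2.61 Å (0.34).

How are the two changes spread over the path? Each bond has its own marker. For the bond to bromine, C5-Br4 reaches half of its change at 38% of the stretch of the path in which the bonds change. For the bond to nitrogen, N1-C5 reaches half of its change at 67% of that stretch.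

That leaves the height of the hill, the number a bench chemist asks for soonest. The path followed here has a 7.8 kcal/mol barrier in electronic energy above the complex of the two partners at B3LYP-D3(BJ)/ma-def2-SVP (with p functions on hydrogen) in a conductor-like polarizable continuum model of acetonitrile. A second energy evaluation on the same geometries returns a 14.7 kcal/mol barrier in electronic energy above the complex of the two partners at ωB97M-V/def2-TZVP//B3LYP-D3(BJ)/ma-def2-SVP (with p functions on hydrogen) in a conductor-like polarizable continuum model of acetonitrile.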